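The bonds that have to be broken in `C[C:5]1=[C:8](c2ccncc2)[N:4](C)[C:1](=[O:7])[C:2]1=O>>C[C:5](/[C:8](c1ccncc1)=[N:4]/C)=[C:2]=O.[C-:1]#[O+:7]` are N4-C1 and C1-C2, and every other change lies in the order of bonds already present. The step drawn here, read from left to right, is a loss of carbon monoxide from a pyrrole-2,3-dione to an imidoylketene.

The reactant is a five-membered ring carrying two neighbouring carbonyl groups. Read round the ring, its atoms are C1, C2, C5, C8 and N4. C1 bears O7, and C2 bears the second carbonyl oxygen, so the bond C1-C2 joins the two carbonyl carbons. N4-C1 joins that same C1 to the ring nitrogen. Both breaking bonds end at C1. C5 and C8 share the double bond of the ring.

Three groups stand on or next to the reacting atoms. A methyl group stands on N4, a second methyl group on C5, and on C8 a pyridine ring, joined through the carbon opposite its nitrogen. C2 is bonded to C5, and C8 to N4, so the methyl-bearing C5 lies next to the carbonyl carbon C2, and the pyridine-bearing C8 lies next to the methyl-bearing N4.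

With N4-C1 and C1-C2 broken, C1 departs with O7 as carbon monoxide, and the ring is open. The remaining atoms form a chain running from N4 through C8 and C5 to C2. Along that chain the drawn bonds change places: N4-C8 rises to a double bond, C5-C8 drops to a single bond, and C2-C5 rises to a double bond. C2 keeps its oxygen and ends as the central carbon of the ketene unit, doubly bonded to C5 and to that oxygen. C1-O7, a double bond on the left, is the triple bond of carbon monoxide on the right. N4 ends as an imine nitrogen with its methyl group, C8 as the imine carbon with its pyridine ring, and C5 as the substituted end of the ketene with its methyl group. One molecule on the left thus becomes two on the right.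

A bond's progress is the share made of its change in Wiberg bond order from end to end of the path; the energies, electronic, in the gas phase, at B3LYP-D3(BJ)/def2-SVP, count from the minimum at the reactant end of the path. The barrier comes to 50.0 kcal/mol, the reaction energy to +40.8 kcal/mol. The saddle point has N4-C1 at 2.11 Å (bond order 0.30) and C1-C2 at 2.28 Å (bond order 0.23). There the two breaking bonds have come 74% of their way on the mean; in its class, 49 steps computed alike, the median is 75% and eight of ten lie between 71% and 78%: this step lies inside that span. Up to a reaction energy of +39.7 kcal/mol, their median, these steps make up the less uphill half, with saddle points at a median of 73%; the other half at 75%: in this class the bonds have come less far at the saddle points of the less uphill steps; this step is of the more uphill half. From class to class: of the 87 classes computed alike, the third whose median reaction energies are the most downhill (-107.9 kcal/mol to -31.5 kcal/mol) has its classes' saddle points at a median of 27%, the middle third 39%, the third at the uphill end (-9.5 kcal/mol to +39.7 kcal/mol) 51%; this step's class, at +39.7 kcal/mol, is of the last third; for related steps textbooks know this direction, the more downhill the earlier the saddle point, as the Hammond postulate. With the geometries unchanged, a better level, ωB97M-V/def2-TZVP, gives this step a reaction energy of +31.7 kcal/mol. At ωB97M-V/def2-TZVP the median reaction energy for this step's class would be about +31 kcal/mol in place of +39.7 kcal/mol.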